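Which bonds have to be made and broken between the labelled atoms of `C1C[N+:7]([O-:8])=[CH:4]C1.C[N:5]=[CH2:6]>>C[N:5]1[O:8][N:7]2CCC[C@H:4]2[CH2:6]1`?

As drawn, from left to right, this step is a 1,3-dipolar cycloaddition of a nitrone to an imine. This way round is one of two ways in which these two partners could add; calculation alone does not settle which way such partners take in an experiment.

The nitrone is a ring of five atoms: N7, C4 and three methylene groups. N7 carries the formal plus charge and is double-bonded to C4. O8, bonded to N7, carries the formal minus charge, and C4 bears one hydrogen. The imine has a methylene end, C6, double-bonded to N5, and N5 bears a methyl group. Two bonds form: C4-C6 joins the two carbons, and O8-N5 joins the oxygen to the imine nitrogen. C4-N7 drops to a single bond, and C6-N5 drops to a single bond. The product has no formal charges. Its new ring of five atoms runs N5, O8, N7, C4, C6 and shares C4-N7 with the original ring. C4 is a stereocentre there, drawn as one configuration.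

Every barrier is taken from the separated molecules; barriers are told in electronic energy, at B3LYP-D3(BJ)/def2-SVP; every structure stays as optimised in the gas phase; a solvent model changes the energy alone. The transition state computed for this step is the endo one; the exo one lies lower in energy. For this step the calculation gives a barrier of 18.8 kcal/mol in the gas phase and of 19.7 kcal/mol in a conductor-like polarizable continuum model of acetonitrile, and the shift is +0.9 kcal/mol. In the class as counted, 63 steps, the shifts centre on a median of +3.7 kcal/mol, with eight of ten inside +2.4 kcal/mol to +4.8 kcal/mol; this step, itself not counted, lies below that span; this step carries the note above, and most steps with such a note were left out of such counts. If a further step of this class is in question, the class's rule gives that step's barrier in the conductor-like model of acetonitrile as the one in the gas phase plus 3.7 kcal/mol; the margin that goes with the estimate is 1.3 kcal/mol, the span's greatest distance from the median; such a margin leaves the continuum model's own error aside. With this step's own numbers the rule reads 18.8 kcal/mol plus 3.7 kcal/mol, or 22.5 kcal/mol, and the calculation in the conductor-like model of acetonitrile has 19.7 kcal/mol, so that 2.8 kcal/mol lies between the two, outside the margin; with nothing added the gap would be 0.9 kcal/mol: on this step the rule does worse than leaving the barrier as it is.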